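Which groups sit on or next to the reacting atoms in `C[C:9](C)=[S+:2][O-:7].CC[C:8](C(=O)OC)=[CH2:6]>>CC[C@@:8]1(C(=O)OC)[C:9](C)(C)[S:2][O:7][CH2:6]1`? Two molecules stand on the left. In the sulfur-bearing one, C9 carries two methyl groups and a double bond to S2, and S2 carries O7. As drawn, S2 bears a formal positive charge and O7 a formal negative charge. In the other molecule, C8 and C6 share a carbon-carbon double bond. C6 is a methylene end with two hydrogens. C8 carries an ethyl group and a methyl ester, attached through the ester's carbonyl carbon.

Which atoms meet? The reacting part of the sulfur-bearing molecule is a chain of three atoms, with C9 and O7 at its ends and S2 in the middle. The reacting part of the other molecule is the pair C8 and C6. The product joins the ends of the chain to this pair. C9-C8 forms, linking the carbon with the two methyl groups to the carbon with the ethyl and ester groups. O7-C6 forms, linking the oxygen to the methylene end.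

What does the product look like? Reading round it from C8 leads through C9, S2, O7 and C6 and back to C8, a ring of five atoms with sulfur and oxygen as neighbours. C9-S2 drops to a single bond. C8-C6 drops to a single bond. The product is drawn with no formal charge on S2 or O7. C8 now has four carbon neighbours: the ethyl group, the ester carbon, C9 and C6, and it is drawn with a defined configuration. C9 keeps both methyl groups as substituents on the ring.

What is the saddle point between these structures? It is endo, with the ester's carbonyl group s-trans to the C8-C6 double bond, and at it the reacting atoms form a ring of five atoms.

How high is the barrier to this step?

Energies are electronic, at B3LYP-D3(BJ)/def2-SVP; the barrier is counted from the complex of the two partners; each number in a solvent rests on single points at the gas-phase geometries and is set against the gas phase; 0.5 kcal/mol or less counts as about the same.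

For this ring closure the calculation gives a barrier of 19.0 kcal/mol in the gas phase.

Acetonitrile raises the barrier by 1.1 kcal/mol in the conductor-like model and raises it by 0.7 kcal/mol in SMD.

Toluene raises the barrier by 0.6 kcal/mol in the conductor-like model and raises it by 0.3 kcal/mol in SMD: the second counts as about the same as in the gas phase.

In the conductor-like model the barrier comes out about the same in acetonitrile and in toluene: 0.5 kcal/mol apart.

By charge is meant the IAO charge.

The labelled atoms are C9, S2 and O7 of the sulfur-bearing molecule and C8 and C6 of the ester-bearing one; at them C9-C8 and O7-C6 form, and C9-S2 and C8-C6 each drop to a single bond.

At the transition state the labelled atoms bear 0.53 e less charge, signs aside, than at the reactant end of the path.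

Take 100 steps computed alike whose labelled atoms bear over 0.10 e less charge, signs aside, at the transition state: acetonitrile in the conductor-like model lowers the barrier in 31 of them, leaves it about the same in 36 and raises it in 33; this step is among the 33 with the higher barrier; in SMD acetonitrile raises this step's barrier. The def2-SVP basis is too small for the bonds of oxidised sulfur. With the geometries unchanged, a better level, ωB97M-V/def2-TZVP, gives this step a gas-phase barrier of 27.9 kcal/mol.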